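`COC(OC)[C@@:3]1(C)[CH2:2][O:1][C:5]1=O`

A methyl group and a dimethoxymethyl group sit on C3, next to the carbonyl carbon C5, in the reaction `COC(OC)[C@@:3]1(C)[CH2:2][O:1][C:5]1=O>>COC(OC)[C:3](C)=[CH2:2].O=[C:5]=[O:1]`. The step drawn here, read from left to right, is a loss of carbon dioxide from a beta-lactone ([2+2] cycloreversion to an alkene). The reactant `COC(OC)[C@@:3]1(C)[CH2:2][O:1][C:5]1=O` is a beta-lactone whose ring has four atoms: O1 is bonded to C2, C2 to C3, C3 to C5, and C5 back to O1. C2 is a methylene carbon and bears two hydrogens besides its ring bonds. C5 carries the exocyclic oxygen through a double bond, and its two single bonds run to O1 and C3. C3 bears no hydrogen: its four neighbours are C2, C5, the methyl carbon and the central carbon of the dimethoxymethyl group, and it is drawn as a stereocentre. That central carbon holds two methoxy groups and one hydrogen, and none of these atoms carries a label in the reaction. Two bonds of the ring break: C3-C5 breaks, and C2-O1 breaks. These two bonds share no atom. The other two ring bonds remain, and each gains a bond order: C3-C2 rises to a double bond, and O1-C5 rises to a double bond. The four-membered ring is gone, and two molecules stand in its place. The alkene `[CH2:2]=[C:3](C)C(OC)OC` has a new double bond between C3 and C2, with C2 as its methylene end, while C3 keeps the methyl and dimethoxymethyl groups and is no longer a stereocentre. In `O=[C:5]=[O:1]`, C5 now bears two double bonds to oxygen, one of them to O1. Gas phase, electronic energies, barriers from the reactant at its lowest located minimum; the geometries come from B3LYP-D3(BJ)/def2-SVP. The barrier of this step: 43.7 kcal/mol at M06-2X/def2-TZVP; 43.0 kcal/mol at ωB97M-V/def2-TZVP; the move, -0.7 kcal/mol. That move has a median of -0.6 kcal/mol in its class (166 steps computed alike) and runs from -1.2 kcal/mol to 0.0 kcal/mol in eight of ten: this step lies inside that span. A next step of this class computed alike: its barrier at M06-2X/def2-TZVP plus the class's median, give or take 0.6 kcal/mol, is what to expect at ωB97M-V/def2-TZVP: it held in eight of ten or more of these steps. Tried on this step: 43.1 kcal/mol expected, 43.0 kcal/mol found at ωB97M-V/def2-TZVP: off by 0.1 kcal/mol, inside the allowance.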